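The reaction `COc1ccccc1[C:2]#[N+:5][CH-:1][C:4](C(F)(F)F)=[CH2:7]>>COc1ccccc1[C:2]1=[N:5][CH:1]=[C:4](C(F)(F)F)[CH2:7]1` has one bond to make, C2-C7, and none to break outright. The other changes are changes of bond type along the chain of atoms. C2-N5 is drawn triple on the left and double on the right, C1-C4 rises to a double bond, and C4-C7 drops to a single bond. C7 is the methylene end of the vinyl unit, and it is the carbon that reaches across to C2. The reactant `[CH2:7]=[C:4]([CH-:1][N+:5]#[C:2]c1ccccc1OC)C(F)(F)F` carries formal charges on two atoms: plus on N5 and minus on C1. The product `COc1ccccc1[C:2]1=[N:5][CH:1]=[C:4](C(F)(F)F)[CH2:7]1` is neutral and holds a five-membered ring. The members of that ring are C2, N5, C1, C4 and C7. The methoxyphenyl group stays on C2 and the trifluoromethyl group stays on C4. The step drawn here, read from left to right, is a 1,5-electrocyclisation of a C-vinyl nitrile ylide.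

Two questions are open. How high is the saddle point between these two structures, and how does that figure depend on the kind of energy quoted? And where does the product lie relative to the reactant? An energy needs a convention before it can be read. Here the level is ωB97M-V/def2-TZVP//B3LYP-D3(BJ)/def2-SVP in the gas phase, energies are told in electronic energy and a barrier is measured from the reactant at its lowest located minimum, save where something else is named. The calculation finds a 10.3 kcal/mol barrier above the reactant at its lowest located minimum, in electronic energy at ωB97M-V/def2-TZVP//B3LYP-D3(BJ)/def2-SVP in the gas phase.

The saddle point and the reactant stay the same from here on; what varies is the kind of energy quoted. The bare electronic figure comes from the potential energy surface alone, and vibration enters next. Zero-point energy is the vibrational energy that a molecule retains even in its lowest vibrational state. Counting it for both structures leads to a 9.9 kcal/mol barrier above the reactant at its lowest located minimum, in electronic energy with zero-point energy at ωB97M-V/def2-TZVP//B3LYP-D3(BJ)/def2-SVP in the gas phase. At B3LYP-D3(BJ)/def2-SVP in the gas phase, electronic energy with zero-point energy in place of electronic energy moves the barrier, counted from the reactant at its lowest located minimum, by 0.4 kcal/mol: the two values count as about the same. The step to enthalpy brings a 9.5 kcal/mol barrier above the reactant at its lowest located minimum, in enthalpy at ωB97M-V/def2-TZVP//B3LYP-D3(BJ)/def2-SVP in the gas phase. At B3LYP-D3(BJ)/def2-SVP in the gas phase, enthalpy in place of electronic energy moves the barrier, counted from the reactant at its lowest located minimum, by 0.8 kcal/mol: the two values count as about the same. Free energy is the next kind, and its harmonic treatment yields a 10.1 kcal/mol barrier above the reactant at its lowest located minimum, in free energy (harmonic, 1 atm) at ωB97M-V/def2-TZVP//B3LYP-D3(BJ)/def2-SVP in the gas phase. At B3LYP-D3(BJ)/def2-SVP in the gas phase, free energy (harmonic, 1 atm) in place of electronic energy moves the barrier, counted from the reactant at its lowest located minimum, by 0.2 kcal/mol: the two values count as about the same. Treating the low modes after Grimme gives a 10.1 kcal/mol barrier above the reactant at its lowest located minimum, in free energy (low modes after Grimme, 1 atm) at ωB97M-V/def2-TZVP//B3LYP-D3(BJ)/def2-SVP in the gas phase. The standard state is the remaining choice. Changing it in the harmonic treatment gives a 10.1 kcal/mol barrier above the reactant at its lowest located minimum, in free energy (harmonic, 1 M) at ωB97M-V/def2-TZVP//B3LYP-D3(BJ)/def2-SVP in the gas phase. The same change with the low modes after Grimme gives a 10.1 kcal/mol barrier above the reactant at its lowest located minimum, in free energy (low modes after Grimme, 1 M) at ωB97M-V/def2-TZVP//B3LYP-D3(BJ)/def2-SVP in the gas phase.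

With the barrier placed, the second question remains: where does the path end? The step has a reaction energy of -51.0 kcal/mol between the minima at the two ends of the path, in electronic energy at ωB97M-V/def2-TZVP//B3LYP-D3(BJ)/def2-SVP in the gas phase. The path shows a reaction energy of -43.4 kcal/mol between the minima at the two ends of the path, in electronic energy at B3LYP-D3(BJ)/def2-SVP in the gas phase.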